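In `[CH:9]#[N+:8][CH2-:2].COCC[C:1]#[CH:3]>>COCC[C:1]1=[CH:3][CH2:2][N:8]=[CH:9]1`, two new bonds have to be made, C9-C1 and C2-C3, and no two atoms bonded on the left are unbonded on the right. As drawn, from left to right, this step is a 1,3-dipolar cycloaddition of a nitrile ylide to an alkyne. The nitrile ylide is a chain of three heavy atoms: C9 carries one hydrogen and is triply bonded to N8, which bears the formal positive charge, and N8 is singly bonded to C2, a methylene end with the formal negative charge. The alkyne has the triple bond C1-C3; C3 is its terminal carbon with one hydrogen, and C1 bears a methoxyethyl chain, two methylene groups and then the ether oxygen with its methyl group. In the product, C1-C3 is a double bond and C9 is doubly bonded to N8. The product is a neutral five-membered ring with one nitrogen. C1 is the ring carbon that bears the chain, with C9 and C3 as its ring neighbours, and C2 is the ring's methylene group, between C3 and N8. The two levels differ in how the energy is computed, not in the structures: the geometries are those of B3LYP-D3(BJ)/def2-SVP; each reaction energy is taken between the separate, relaxed molecules of the two sides; electronic energies in the gas phase are used throughout. The reaction energy of this step is -90.4 kcal/mol at M06-2X/def2-TZVP, -95.0 kcal/mol at ωB97M-V/def2-TZVP: a shift of -4.6 kcal/mol. Over 296 counted steps of this class, the shift has a median of -4.8 kcal/mol, eight of ten from -5.7 kcal/mol to -4.2 kcal/mol; this step is among those counted and lies inside that span. As to a further step of the class, take 4.8 kcal/mol off the value at M06-2X/def2-TZVP, and the result estimates that step's reaction energy at ωB97M-V/def2-TZVP; 0.9 kcal/mol is the margin, that span's farthest reach from its median; such a margin covers the move from one level to the other and says nothing of the error left at the second. This step by the rule: -90.4 kcal/mol less 4.8 kcal/mol comes to -95.2 kcal/mol; at ωB97M-V/def2-TZVP the calculation gives -95.0 kcal/mol, 0.2 kcal/mol away, inside the margin.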